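Let me put you where the forecaster stood. It had the structures, the list of bonds that change, the level and the medium in front of it, and it had no number from the calculation. You get the same view: `CO[C:8](=[CH2:9])[O:7][CH2:1][C:6](c1ccc(F)cc1)=[CH2:3]>>CO[C:8]([CH2:9][CH2:3][C:6](c1ccc(F)cc1)=[CH2:1])=[O:7]`.

As drawn, from left to right, this step is a Claisen-type [3,3]-sigmatropic rearrangement of an allyl vinyl or allyl aryl ether, sulfide or amine.

What can you read off the drawing? Six atoms take part: C9, C8, O7, C1, C6 and C3. C9-C3 forms and O7-C1 breaks. Around them, C9-C8 drops to a single bond, C8-O7 rises to a double bond, C6-C3 drops to a single bond and C1-C6 rises to a double bond. C8 carries a methoxy group, and C6 carries an aryl ring with a fluorine on it.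

What would somebody make of this with no computer at hand? The forecaster reasoned that an ester carbonyl would replace an enol ether, so the step should be strongly downhill. The forecaster judged that the two bond changes would stay coupled, and it concluded that the transition state would be central. The forecaster reasoned that the methoxy group on C8 would push electron density into the forming carbonyl and lower the barrier. The aryl ring on C6 was expected to add some further stabilization through conjugation. The forecaster pictured the two fragments eclipsed in a boat, and it expected the forming bond to stretch beyond its length in a chair. The forecaster assumed that the breaking carbon-oxygen bond would be shorter than the forming carbon-carbon bond. The forecaster reasoned from these groups and the boat toward a barrier, and it guessed a distance for each of the two bonds.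

Now open the calculation, and take the energy first. The level is ωB97M-V/def2-TZVP//B3LYP-D3(BJ)/def2-SVP in the gas phase, the energies are given in electronic energy with zero-point energy and a barrier is counted from the minimum at the reactant end of the path, unless something else is named. Between the two ends of the step stands a reaction energy of -36.4 kcal/mol in electronic energy with zero-point energy between the minima at the two ends of the path at ωB97M-V/def2-TZVP//B3LYP-D3(BJ)/def2-SVP in the gas phase. And how high is the climb? The calculation gives a 24.6 kcal/mol barrier in electronic energy with zero-point energy above the minimum at the reactant end of the path at ωB97M-V/def2-TZVP//B3LYP-D3(BJ)/def2-SVP in the gas phase. The blind forecast of 28.0 kcal/mol for the barrier in electronic energy with zero-point energy above the minimum at the reactant end of the path at ωB97M-V/def2-TZVP//B3LYP-D3(BJ)/def2-SVP in the gas phase came out 3.4 kcal/mol too high.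

What does the saddle point look like? The reacting atoms form a ring of six atoms, in the shape of a boat. Take the bond that breaks. The optimised structures show an O7-C1 distance of 1.42 Å at the reactant end of the path and an O7-C1 distance of 1.84 Å at the transition state. The forecast of 1.95 Å for O7-C1 came out 0.11 Å too long, which counts as a hit.

And the bond that forms? The calculation sets a C9-C3 distance of 1.54 Å at the product end of the path beside a C9-C3 distance of 2.49 Å at the transition state. The forecast of 2.30 Å for C9-C3 came out 0.19 Å too short.

Distances alone leave one question open, and for it you need a convention: the charges are IAO charges and the bond orders are of Wiberg's kind, in the IAO basis, at B3LYP-D3(BJ)/def2-SVP. How far has each bond come at the saddle point? The two bonds named in the drawing carry a C9-C3 bond order of 0.26 at the transition state and an O7-C1 bond order of 0.50. Around C8 you find a C8-O7 bond order of 1.31 and a C9-C8 bond order of 1.48. Around C6 you find a C1-C6 bond order of 1.28 and a C6-C3 bond order of 1.55.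

What about the charges? Compare O7 with a charge of -0.35 e at the reactant end of the path with O7 with a charge of -0.44 e at the transition state. At the carbon end, compare C3 with a charge of -0.30 e at the reactant end of the path with C3 with a charge of -0.22 e at the transition state.

Last comes the look of the whole path. Along the path the bonds change in one stage. The calculation reports a synchronicity of 0.71 at the transition state. O7-C1 has made 47% of its change in bond order at the transition state, and C9-C3 has made 26% of its change in bond order. The two forming and breaking bonds have made 37% of their change in bond order on average. The blind forecast that the transition state would be central does not hold: the saddle point is early.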